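What is the barrier of the step `c1cc([C:3]2=[CH:4][C:8](=[O:5])[C:1](=[O:7])[O:6]2)ccn1>>c1cc([C:3]([CH:4]=[C:8]=[O:5])=[O:6])ccn1.[C-:1]#[O+:7]`, and what does the word barrier mean for it? In the reactant, C1 carries the carbonyl oxygen O7 and stands in a five-membered ring between the ring oxygen O6 and C8. C8 carries the carbonyl oxygen O5 and is joined to C4. C4 is joined by a double bond to C3, which bears a pyridine ring and is bonded to O6.

The bonds O6-C1 and C1-C8 break, and C1 leaves with O7 as carbon monoxide. O6-C3 rises to a double bond, C4-C3 drops to a single bond, C8-C4 rises to a double bond and C1-O7 rises to a triple bond. As drawn, from left to right, this step is a loss of carbon monoxide from a furan-2,3-dione to an alpha-oxoketene.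

The forecaster pictured both ring bonds at C1 breaking in a single step. It reasoned that C1-C8 would be a weak bond between two carbonyl carbons. It judged that the step would need heating. The forecaster thought that carbon monoxide would be a stable product. It argued that two single bonds would be traded for one new pi bond and a stronger triple bond. It reasoned that the ketene product would be reactive. The forecaster concluded that the step would lie uphill in electronic energy and that entropy would supply the drive.

The level is ωB97M-V/def2-TZVP//B3LYP-D3(BJ)/def2-SVP in the gas phase and the energies are given in electronic energy, unless something else is named; a barrier is counted from the reactant at its lowest located minimum. In the calculation the saddle point stands at a barrier of 27.4 kcal/mol in electronic energy above the reactant at its lowest located minimum at ωB97M-V/def2-TZVP//B3LYP-D3(BJ)/def2-SVP in the gas phase. The blind forecast of 30.0 kcal/mol for the barrier in electronic energy above the reactant at its lowest located minimum at ωB97M-V/def2-TZVP//B3LYP-D3(BJ)/def2-SVP in the gas phase was 2.6 kcal/mol too high.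

With the zero-point term included, the step has a barrier of 24.7 kcal/mol in electronic energy with zero-point energy above the reactant at its lowest located minimum at ωB97M-V/def2-TZVP//B3LYP-D3(BJ)/def2-SVP in the gas phase. The enthalpy of activation is the enthalpy of the saddle point minus that of the reactant, with vibrational and thermal energy added to the electronic energy. For this quantity the step shows a barrier of 25.4 kcal/mol in enthalpy above the reactant at its lowest located minimum at ωB97M-V/def2-TZVP//B3LYP-D3(BJ)/def2-SVP in the gas phase. Free energy comes next, with a barrier of 23.3 kcal/mol in free energy (harmonic, 1 atm) above the reactant at its lowest located minimum at ωB97M-V/def2-TZVP//B3LYP-D3(BJ)/def2-SVP in the gas phase. Its counterpart on the other standard state is a barrier of 23.3 kcal/mol in free energy (harmonic, 1 M) above the reactant at its lowest located minimum at ωB97M-V/def2-TZVP//B3LYP-D3(BJ)/def2-SVP in the gas phase. The treatment of the low modes gives a barrier of 23.8 kcal/mol in free energy (low modes after Grimme, 1 atm) above the reactant at its lowest located minimum at ωB97M-V/def2-TZVP//B3LYP-D3(BJ)/def2-SVP in the gas phase. On the other standard state this becomes a barrier of 23.8 kcal/mol in free energy (low modes after Grimme, 1 M) above the reactant at its lowest located minimum at ωB97M-V/def2-TZVP//B3LYP-D3(BJ)/def2-SVP in the gas phase.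

Now for where the step leads. The step carries a reaction energy in electronic energy between the minima at the two ends of the path at B3LYP-D3(BJ)/def2-SVP in the gas phase that comes to 18.2 kcal/mol. It also has a reaction energy in electronic energy between the minima at the two ends of the path at ωB97M-V/def2-TZVP//B3LYP-D3(BJ)/def2-SVP in the gas phase that comes to 11.5 kcal/mol. Last comes a reaction energy in electronic energy between the separate, relaxed molecules of the two sides at ωB97M-V/def2-TZVP//B3LYP-D3(BJ)/def2-SVP in the gas phase that comes to 13.4 kcal/mol. The blind forecast of 8.0 kcal/mol for the reaction energy in electronic energy between the separate, relaxed molecules of the two sides at ωB97M-V/def2-TZVP//B3LYP-D3(BJ)/def2-SVP in the gas phase was 5.4 kcal/mol too low.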